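Study note on the reacting atoms of the reactant `C[C@:3]1(C2OCCO2)[CH2:7][O:6][C:1]1=O`: C3 carries a methyl group and an acetal carbon, and it is bonded to the methylene carbon C7 and to the carbonyl carbon C1. The whole step as drawn: `C[C@:3]1(C2OCCO2)[CH2:7][O:6][C:1]1=O>>C[C:3](C1OCCO1)=[C:1]=O.[CH2:7]=[O:6]`. As drawn, from left to right, this step is a [2+2] cycloreversion of a beta-lactone to a ketene and a carbonyl compound.

The acetal carbon belongs to a five-membered ring with two oxygen atoms. The lactone ring has four members. Round that ring, C7 is joined to the ring oxygen O6, and O6 is joined to C1, which also bears the carbonyl oxygen. C3 is drawn as a stereocentre.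

Two molecules stand on the product side. One is the ketene `C[C:3](C1OCCO1)=[C:1]=O`, and the other is formaldehyde `[CH2:7]=[O:6]`. C3-C7 breaks, and O6-C1 breaks. No atom pair gets a bond that it lacked in the lactone. C3-C1 rises to a double bond, giving the ketene its chain of C3, C1 and the oxygen on C1. C7-O6 rises to a double bond, and these two atoms make up the heavy atoms of formaldehyde. In the ketene, C3 bears the methyl group and the acetal carbon, and the stereocentre mark at C3 is gone.

A reaction energy is the difference between the separate, relaxed molecules of the two sides; the energies are electronic, in the gas phase; one set of geometries, optimised at B3LYP-D3(BJ)/def2-SVP, serves both levels. For this step the calculation gives a reaction energy of 40.1 kcal/mol at B3LYP-D3(BJ)/def2-SVP and of 33.2 kcal/mol at B3LYP-D3(BJ)/def2-TZVP; the shift is -6.9 kcal/mol. For this class (167 counted steps), shifts run from -7.3 kcal/mol to -5.4 kcal/mol in eight cases of ten, with a median of -5.9 kcal/mol; among those counted, this step lies inside that span. On a further step of the class, take 5.9 kcal/mol off the value at B3LYP-D3(BJ)/def2-SVP, and the result estimates its reaction energy at B3LYP-D3(BJ)/def2-TZVP, give or take 1.4 kcal/mol (how far the span above reaches from its median); the margin tells how well the one level can stand in for the other in this class, not how accurate either is. This step by the rule: 40.1 kcal/mol less 5.9 kcal/mol comes to 34.2 kcal/mol; the value computed at B3LYP-D3(BJ)/def2-TZVP is 33.2 kcal/mol; 1.0 kcal/mol apart, inside the margin. B3LYP-D3(BJ)/def2-TZVP puts this step's reaction energy too low: on the same geometries ωB97M-V/def2-TZVP gives +40.5 kcal/mol.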